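How far along its path from the bicyclic adduct does the saddle point of this step lie, and where does that place the step among the others of its class?

The answer starts at the reactant end of the path, before any bond has started to change. The whole step as drawn is `CCC[C@H]1C[C@@H:3]2[N:7]=[N:8][C@@:6]1(C)[N:4]=[N:2]2>>CCC[C@H]1C[CH:3]=[N:7][N:8]=[C:6]1C.[N:2]#[N:4]`. As drawn, from left to right, this step is a retro-Diels-Alder loss of dinitrogen from the bicyclic adduct of an azine and an alkene.

The reactant `CCC[C@H]1C[C@H:3]2[N:2]=[N:4][C@:6]1(C)[N:8]=[N:7]2` is a single molecule with two bridgehead carbons, C3 and C6, spanned by three bridges of two atoms each. One bridge is the nitrogen pair N7 and N8, joined by a double bond. A second is the nitrogen pair N4 and N2, also joined by a double bond, with N4 on C6 and N2 on C3. The third bridge is made of carbon: a methylene group on C3, joined to a ring carbon that carries a propyl group and is bonded to C6. Any two of the bridges, with the two bridgehead carbons, close a ring of six atoms.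

The two bridgeheads differ as drawn. C6 carries a methyl group and has the propyl-bearing ring carbon as its neighbour, so it has no hydrogen. C3 carries one hydrogen and has the methylene group as its neighbour.

Two bonds break: C6-N4 and N2-C3. No bond forms between atoms that were apart. The bridge of N4 and N2 leaves as dinitrogen, `[N:2]#[N:4]`, and N4-N2 rises to a triple bond. What stays behind is `CCC[C@H]1C[CH:3]=[N:7][N:8]=[C:6]1C`, a ring of six atoms that keeps the carbon bridge, the propyl group and the methyl group. In this ring C6-N8 rises to a double bond, C3-N7 rises to a double bond, and N7-N8 drops to a single bond. The methyl group now sits on a carbon of a carbon-nitrogen double bond, and the hydrogen of C3 sits on the other.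

Counted from the minimum at the reactant end of the path, the energies are electronic, at B3LYP-D3(BJ)/def2-SVP in the gas phase; how far a bond has come is measured by the share made of its change in Wiberg bond order from end to end of the path. The step has a barrier of 10.0 kcal/mol and a reaction energy of -34.0 kcal/mol. The saddle point in numbers: C6-N4 1.83 Å (bond order 0.54) and N2-C3 1.81 Å (bond order 0.57). The 376 steps of its class, computed alike, have a median of 39% for how far the two breaking bonds have come at the saddle point, and eight of ten lie between 36% and 42%; here it is 43% on the mean: this step lies at the upper edge of that span, within a point of its end. These steps split at their median reaction energy, -35.3 kcal/mol: the more downhill half has its saddle points at a median of 38%, the other half at 39%: within a point of each other: in this class the two halves do not part; this step is of the less downhill half. Beside two other classes computed alike, from the most downhill on, each with its median reaction energy and the median of how far the bonds have come at its saddle points: this step's class, 376 steps: -35.3 kcal/mol, 39%; a retro-Diels-Alder loss of carbon dioxide from the bicyclic adduct of a 2-pyrone and an alkene, 246 steps: -9.5 kcal/mol, 54%; a retro-Diels-Alder loss of an alkyne from a 7-oxanorbornadiene to a furan, 224 steps: +11.2 kcal/mol, 60%. Eight of ten or more of the steps of this step's class keep within 3 points of its median; allow for as much on a next step of the class.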